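`C[C:8](=[O:5])[N:3](C)[SiH2:2]CC#N>>C/[C:8]([O:5][SiH2:2]CC#N)=[N:3]\C`

`C[C:8](=[O:5])[N:3](C)[SiH2:2]C(F)(F)F>>C/[C:8]([O:5][SiH2:2]C(F)(F)F)=[N:3]\C`

As drawn, from left to right, either reaction is a 1,3-shift of a silyl group from nitrogen to oxygen.

The single change between the two structures is the group on Si2. The cyanomethyl member carries a methylene carbon on Si2, and that carbon bears a cyano group; the trifluoromethyl member carries on Si2 a carbon with three fluorine atoms. The rest of each reactant is the same acetamide framework. C8 bears a methyl group, is double-bonded to O5 and single-bonded to N3. N3 carries a methyl group and Si2, and Si2 has two hydrogens beside the group that varies. In both reactions the bond Si2-O5 forms and the bond Si2-N3 breaks. In the same step N3-C8 rises to a double bond and C8-O5 drops to a single bond. The varied group stands directly on Si2, the atom that gains one bond and loses another, and it keeps its own bond to Si2 from reactant to product. In each product Si2 is bonded to O5, while C8 bears the methyl group, O5 and a double bond to N3, and N3 keeps its methyl group.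

Gaps of 1.0 kcal/mol or less are left uncalled; the kind of energy and the medium stay the same throughout: electronic energy, in the gas phase; both members' barriers are counted from the reactant at its lowest located minimum; one set of geometries, from B3LYP-D3(BJ)/def2-SVP, serves both levels.

For the cyanomethyl member the barrier at B3LYP-D3(BJ)/def2-SVP is 12.2 kcal/mol, for the trifluoromethyl member it is 9.1 kcal/mol: the trifluoromethyl member has the lower barrier, by 3.1 kcal/mol.

The cyanomethyl member comes to a barrier of 11.7 kcal/mol at B3LYP-D3(BJ)/def2-TZVP, the trifluoromethyl member to one of 7.9 kcal/mol, a gap of 3.8 kcal/mol with the trifluoromethyl member as the lower.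

From B3LYP-D3(BJ)/def2-SVP to B3LYP-D3(BJ)/def2-TZVP the cyanomethyl member's barrier moves by -0.5 kcal/mol and the trifluoromethyl member's by -1.2 kcal/mol: the gap (the trifluoromethyl member's barrier less the cyanomethyl member's) goes from -3.1 kcal/mol to -3.8 kcal/mol and so moves by 0.7 kcal/mol.

Across 244 counted pairs of 171 reactions in this class, the sizes of the moves have these medians: 0.5 kcal/mol for a barrier, 0.2 kcal/mol for a gap; for eight of ten gaps the move is 0.4 kcal/mol or less; of the 162 pairs whose gap is called at B3LYP-D3(BJ)/def2-SVP, the order at B3LYP-D3(BJ)/def2-TZVP is the same in 150, the reverse in none and too close to call in 12; this pair is among those counted.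

As for a further pair of this class, the gap at B3LYP-D3(BJ)/def2-SVP carries over to B3LYP-D3(BJ)/def2-TZVP as it is, within 0.4 kcal/mol in eight cases of ten; a barrier by itself moves by 0.5 kcal/mol in the median, at least twice as far as a gap (0.2 kcal/mol); these numbers leave aside how near either level comes to the truth.

The gap of this pair moves by 0.7 kcal/mol, which lies beyond the 0.4 kcal/mol that covers eight cases of ten; the order of the two holds, with the trifluoromethyl member the lower at B3LYP-D3(BJ)/def2-SVP as at B3LYP-D3(BJ)/def2-TZVP.

How often such an estimate holds was counted on some computed cases of the class; for further cases it may hold less often.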